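`CC[C@@:4]1(c2cccc([N+](=O)[O-])c2)[CH2:3][C:5](=O)[O:2]1`

The question is which groups sit at the reacting atoms of this beta-lactone, which bonds change between which atoms as it comes apart, and how high the barrier of the step is. An ethyl group and a benzene ring carrying a nitro group sit on C4, and the methylene carbon C3 stands next to it, in the reaction as drawn: `CC[C@@:4]1(c2cccc([N+](=O)[O-])c2)[CH2:3][C:5](=O)[O:2]1>>CC[C:4](c1cccc([N+](=O)[O-])c1)=[O:2].O=[C:5]=[CH2:3]`. The step drawn here, read from left to right, is a [2+2] cycloreversion of a beta-lactone to a ketene and a carbonyl compound. The reactant `CC[C@@:4]1(c2cccc([N+](=O)[O-])c2)[CH2:3][C:5](=O)[O:2]1` holds a four-membered ring of O2, C4, C3 and C5. C4 is a quaternary ring carbon: it is bonded to O2, C3, the ethyl group and the benzene ring, and it is the one stereocentre of the molecule. On the benzene ring, the nitro group stands meta to the carbon attached to C4, outside the bonds that change. C3 bears two hydrogens and is bonded to C4 and C5. C5 is the carbonyl carbon of the lactone: it is bonded to the ring oxygen O2, to C3 and to an exocyclic oxygen, which stays on it. Two ring bonds break in this step, C3-C4 and O2-C5, and they stand opposite each other in the ring. The other two ring bonds remain: C3-C5 rises to a double bond, and C4-O2 rises to a double bond. Two molecules leave the step. In the ketone `CC[C:4](=[O:2])c1cccc([N+](=O)[O-])c1`, C4 now bears O2 as a carbonyl oxygen, with the ethyl group and the benzene ring still on it, and the stereocentre is gone. In the ketene `[CH2:3]=[C:5]=O`, C5 now bears C3 by a double bond, and C3 keeps its two hydrogens. Gas phase, electronic energies, barriers from the reactant at its lowest located minimum; the geometries come from B3LYP-D3(BJ)/def2-SVP. This step's barrier is 53.7 kcal/mol at M06-2X/def2-TZVP and 55.0 kcal/mol at ωB97M-V/def2-TZVP: it moves by +1.3 kcal/mol. Eight of ten of the 161 steps of its class computed alike show a move between +0.1 kcal/mol and +1.6 kcal/mol, with a median of +0.7 kcal/mol: this step lies inside that span. In eight of ten or more of these steps the class's median, added to the barrier at M06-2X/def2-TZVP, gave the barrier at ωB97M-V/def2-TZVP to within 0.9 kcal/mol: on a next step of the class computed alike allow for that much. Tried on this step: 54.4 kcal/mol expected, 55.0 kcal/mol found at ωB97M-V/def2-TZVP: off by 0.6 kcal/mol, inside the allowance.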